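`C/[N:8]=[CH:9]/[C:5](F)=[N+:3]=[N-:2]>>C[n:8]1[cH:9][c:5](F)[n:3][n:2]1`

`C/[N:8]=[CH:9]/[CH:5]=[N+:3]=[N-:2]>>C[n:8]1[cH:9][cH:5][n:3][n:2]1`

The two reactions drawn here belong to one class: read from left to right, each is a ring closure of an alpha-diazoimine to a 1,2,3-triazole.

The fluoro member and the hydrogen member share one skeleton: a methyl group on the imine nitrogen N8, the imine carbon C9, the diazo carbon C5, then the diazo nitrogens N3 and N2 in a row. The chemistry is also the same in both. N8-N2 forms, joining the imine nitrogen to the end nitrogen of the diazo group, and that closes the ring. No bond breaks outright. N8-C9 and C5-N3 drop to single bonds, and C9-C5 rises to a double bond. The one change between the two is the group on C5: fluorine in the fluoro member, hydrogen in the hydrogen member. C5 sits one atom away from each end of N8-N2, with N3 between it and N2 and C9 between it and N8. The methyl group stays on N8, and the fluorine or hydrogen stays on C5. Each product is a triazole, a five-membered ring of three nitrogens and two carbons.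

The numbers compared are electronic energies at B3LYP-D3(BJ)/def2-SVP; both media are asked on one set of geometries, optimised in the gas phase; either member's barrier starts from the reactant at its lowest located minimum; two barriers that lie 1.0 kcal/mol or less apart count as too close to call.

The fluoro member's barrier stands at 6.0 kcal/mol and the hydrogen member's at 7.9 kcal/mol in the gas phase: the two lie 1.9 kcal/mol apart, and the fluoro member has the lower barrier.

For the fluoro member the barrier in a conductor-like polarizable continuum model of acetonitrile is 5.9 kcal/mol, for the hydrogen member it is 8.3 kcal/mol; the gap is 2.4 kcal/mol, and the lower barrier is the fluoro member's.

Set against the gas phase, the conductor-like model of acetonitrile moves the fluoro member's barrier by -0.1 kcal/mol and the hydrogen member's by +0.4 kcal/mol; the gap between the two, counted as the hydrogen member's barrier less the fluoro member's, changes from +1.9 kcal/mol to +2.4 kcal/mol, by 0.5 kcal/mol.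

Over 31 counted pairs, made of 31 reactions of this class, a barrier's move has a median size of 0.4 kcal/mol, a gap's move one of 0.6 kcal/mol, and eight of ten gaps move by no more than 0.9 kcal/mol; the order that is called in the gas phase, in 18 pairs, stands in the conductor-like model of acetonitrile in 14, is turned round in none and is too close to call in 4; the count holds this pair too.

Where a further pair of the class comes in, the gap in the gas phase carries over to the conductor-like model of acetonitrile as it is, within 0.9 kcal/mol in eight cases of ten; the barriers themselves move no further in this class: 0.4 kcal/mol in the median against 0.6 kcal/mol; what is counted is how the change of medium carries through a pair, not the error of the continuum model.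

This pair's own move of the gap, 0.5 kcal/mol, lies within the 0.9 kcal/mol of eight in ten; the fluoro member has the lower barrier in the gas phase and in the conductor-like model of acetonitrile alike: the order holds.

How often such an estimate holds was counted on some computed cases of the class; for further cases it may hold less often.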